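`O=[C:2]=[C:7](Cl)Cl.CC(C)(c1ccoc1)[C:8]#[CH:6]`

Notes for later. Two chlorines sit on C7 and an oxygen sits on C2 in the ketene `O=[C:2]=[C:7](Cl)Cl`, while in the alkyne `CC(C)(c1ccoc1)[C:8]#[CH:6]` a hydrogen sits on C6 and C8 carries a carbon bearing two methyl groups and a furan ring. The whole step with its labels: `O=[C:2]=[C:7](Cl)Cl.CC(C)(c1ccoc1)[C:8]#[CH:6]>>CC(C)(c1ccoc1)[C:8]1=[CH:6][C:7](Cl)(Cl)[C:2]1=O`.

The step drawn here, read from left to right, is a [2+2] cycloaddition of a ketene with an alkyne to a cyclobutenone.

Left side, ketene: C2 has a double bond to its oxygen and a double bond to C7, and it carries nothing else. C7 has no hydrogen. Left side, alkyne: C8-C6 is a triple bond at the end of the carbon chain, with C6 as the terminal carbon.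

Right side: a single molecule holds every atom of both partners, and it is a ring made of C2, C7, C6 and C8. Two new bonds close it. C7-C6 forms between the chlorine-bearing ketene carbon and the terminal alkyne carbon. C2-C8 forms between the ketene carbon that bears the oxygen and the alkyne carbon that bears the substituent. C7-C2 drops to a single bond. C8-C6 is drawn as a double bond in the product. No atom leaves either partner.

Reading round the product atom by atom: C2 is now a ring ketone carbon, flanked by C7 and C8. C7 is a ring carbon with two chlorines and no hydrogen, flanked by C2 and C6. C6 is a ring alkene carbon with one hydrogen. C8 is the ring alkene carbon joined to C2, and it also holds the carbon with the two methyl groups and the furan ring.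

All energies are electronic energies in the gas phase; each reaction energy is taken between the separate, relaxed molecules of the two sides; the two levels differ in how the energy is computed, not in the structures: the geometries are those of B3LYP-D3(BJ)/def2-SVP.

This step's reaction energy is -53.1 kcal/mol at B3LYP/def2-SVP and -60.5 kcal/mol at B3LYP-D3(BJ)/def2-SVP: a shift of -7.4 kcal/mol.

Over 108 counted steps of this class, shifts run from -8.9 kcal/mol to -4.2 kcal/mol in eight cases of ten, with a median of -6.2 kcal/mol; this step, one of those counted, lies inside that span.

For a further step in this class, the class's rule gives that step's reaction energy at B3LYP-D3(BJ)/def2-SVP as the one at B3LYP/def2-SVP less 6.2 kcal/mol, give or take 2.7 kcal/mol, as far as that span reaches from the median; the margin is on the shift between the two levels alone, not on how accurate either level is.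

On this step: -53.1 kcal/mol less 6.2 kcal/mol gives -59.3 kcal/mol, where B3LYP-D3(BJ)/def2-SVP gives -60.5 kcal/mol; the two values lie 1.2 kcal/mol apart, inside the margin; the rule aside, 7.4 kcal/mol separates the value at B3LYP/def2-SVP from the value at B3LYP-D3(BJ)/def2-SVP.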